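Note to self on a blind forecast and how each of its items came out. The forecaster saw the two drawn structures, the bonds that change, and the level and medium to aim at. It saw nothing numerical from the calculation. The reaction is `C=[N:2][C:1](=C)[N:9]=[C:8](N)N>>C=[N:2][C:8](N)(N)[N:9]=[C:1]=C`.

What the drawings alone say. In the reactant `C=[N:2][C:1](=C)[N:9]=[C:8](N)N`, N2 is the nitrogen of a methylene imine group and is bonded to C1. C1 also carries a double bond to a terminal methylene carbon and a single bond to N9. N9 is doubly bonded to C8, and C8 holds two amino groups. In the product `C=[C:1]=[N:9][C:8](N)(N)[N:2]=C`, N2 is bonded to C8. Between the two drawings C8-N2 forms and C1-N2 breaks. C8-N9 drops to a single bond, and C1-N9 rises to a double bond. The reacting atoms C1, N2, C8 and N9 make a ring of four atoms at the transition state.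

Now the forecaster's reasoning. The forecaster reasoned that a ring of four atoms would leave the shifting nitrogen little room. It thought that nitrogen shifts of this four-centre kind should be costly. The forecaster argued that the lone pair on the shifting nitrogen and the two amino groups should soften that cost. The forecaster judged the product to be the less comfortable side, and it reasoned that the cumulated double bonds at one carbon and the lost conjugation at the other should place the product above the reactant. The forecaster concluded that the transition state should therefore be late. It expected the breaking bond to be stretched a good deal, and it expected the forming bond to be the shorter of the two.

Geometry comes next in these notes. The calculation gives lengths of 1.64 Å for C8-N2 and 1.80 Å for C1-N2 at the transition state. For bond orders one convention is needed: by bond order is meant the Wiberg bond order in the IAO basis, by charge the IAO charge, at B3LYP-D3(BJ)/def2-SVP on the data set's geometries. On how far each has come: C8-N2 has made 76% of its change in bond order at the transition state, and C1-N2 has made 50% of its change in bond order. The two ring bonds that stay in place appear as C8-N9 with a bond order of 1.01 and C1-N9 with a bond order of 1.59.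

Then the energies, with their convention up front: unless something else is named, an energy here is an electronic energy at B3LYP-D3/TZVP in the gas phase, and a barrier is counted from the reactant as the data set optimised it on its own. The energies are the RGD1 data set's own, at B3LYP-D3/TZVP; the set assigned the saddle point to this reaction with a trained classifier and reports no path followed from it at a DFT level; bond orders and charges are ours, at B3LYP-D3(BJ)/def2-SVP on the data set's geometries. For the forward direction the calculation gives a 68.1 kcal/mol barrier in electronic energy at B3LYP-D3/TZVP in the gas phase (above the reactant as the data set optimised it on its own). Between the two sides it gives a reaction energy of 26.7 kcal/mol in electronic energy at B3LYP-D3/TZVP in the gas phase (between the molecules of the two sides, each as the data set optimised it on its own). For the way back it gives a reverse barrier of 41.3 kcal/mol in electronic energy at B3LYP-D3/TZVP in the gas phase (above the product as the data set optimised it on its own).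

Verdicts, item by item. On the look of the transition state: the blind forecast that the transition state would be late holds: the transition state is late. On the forming bond: the blind forecast of 1.85 Å for C8-N2 at the transition state came out 0.21 Å too long. On the breaking bond: the forecast of 2.00 Å for C1-N2 came out 0.20 Å too long. On the barrier: the blind forecast of 40.0 kcal/mol for the barrier in electronic energy at B3LYP-D3/TZVP in the gas phase (above the reactant as the data set optimised it on its own) came out 28.1 kcal/mol too low.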